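`COC(=O)[C@@]1(SC)C[C@@H:4]2[C:6](=O)[O:7][C@H:1]1[CH:3]=[CH:2]2`

Take only what is drawn around the reacting atoms. C1 bears O7 and is joined to C3, one end of the double bond between C2 and C3, and to a quaternary carbon that carries the ester group and the methylthio group. C4 bears the carbonyl carbon C6 and is joined to C2 and to a methylene group, which links it to that same quaternary carbon. C6 and O7 form the bridge between C4 and C1.

The step as drawn: `COC(=O)[C@@]1(SC)C[C@@H:4]2[C:6](=O)[O:7][C@H:1]1[CH:3]=[CH:2]2>>O=[C:6]=[O:7].COC(=O)[C@@]1(SC)C[CH:4]=[CH:2][CH:3]=[CH:1]1`

As drawn, from left to right, this step is a retro-Diels-Alder loss of carbon dioxide from the bicyclic adduct of a 2-pyrone and an alkene.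

Two bonds break, C4-C6 and C1-O7, and the bridge leaves as carbon dioxide. C4-C2 rises to a double bond, C3-C1 rises to a double bond, C6-O7 rises to a double bond and C2-C3 drops to a single bond.

From these structures the forecaster reasoned that one pericyclic transition state would carry the step, so the path should have a single stage. The two breaking bonds would not be equivalent. The forecaster judged C1-O7 the weaker and more polarizable of the two. It expected C1 to tolerate partial positive character as O7 pulled away, and it expected O7 to carry charge in the departing fragment. Breaking C4-C6 would place charge at a carbonyl carbon, which should be less comfortable. The forecaster concluded that C1-O7 would lengthen ahead of C4-C6. The forecaster assumed that bond breaking would dominate, so the transition state should be central, with both bonds stretched and neither gone. The forecaster inferred a figure for the barrier from bridged lactones of this type.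

Now to the calculation itself. Barriers are counted from the minimum at the reactant end of the path; unless something else is named they are given in electronic energy, in the gas phase, at B3LYP-D3(BJ)/def2-SVP. By bond order is meant the Wiberg bond order in the IAO basis, by charge the IAO charge.

What has become of C1-O7 and C4-C6 on the climb? At 27% of the stretch of the path in which the bonds change the electronic energy at B3LYP-D3(BJ)/def2-SVP in the gas phase is 26.3 kcal/mol above the minimum at the reactant end of the path, with C4-C6 at 1.59 Å (bond order 0.85), C1-O7 at 1.93 Å (0.61).

Do these two bonds change together or one after the other? The blind forecast that C1-O7 would change before C4-C6 along the path holds: along the path C4-C6 lags behind C1-O7. Bond by bond, C1-O7 reaches half of its change at 39% of the stretch of the path in which the bonds change, while C4-C6 reaches half of its change at 58% of that stretch.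

How many stages does the path run through? The blind forecast that the path would run in one stage holds: the path has a single stage.

Where does the transition state lie? The transition state lies at 52% of the stretch of the path in which the bonds change.

What do C4-C6 and C1-O7 look like there? At 52% of the stretch of the path in which the bonds change the electronic energy at B3LYP-D3(BJ)/def2-SVP in the gas phase is 34.6 kcal/mol above the minimum at the reactant end of the path, with C4-C6 at 1.81 Å (bond order 0.57), C1-O7 at 2.17 Å (0.27). At the transition state, C4-C6 is less advanced than C1-O7.

How far have the bond changes come at that saddle? The blind forecast that the transition state would be central holds: judged by how far the bond changes have come at the transition state, 55% on average (under 40% early, over 60% late), the transition state is central; the per cent of the stretch says where it lies on the way, which is another measure.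

How high does the path stand at that point? The calculation gives a barrier of 41.9 kcal/mol in electronic energy above the minimum at the reactant end of the path at ωB97M-V/def2-TZVP//B3LYP-D3(BJ)/def2-SVP in the gas phase, beside a barrier of 34.6 kcal/mol in electronic energy above the minimum at the reactant end of the path at B3LYP-D3(BJ)/def2-SVP in the gas phase. The blind forecast of 32.0 kcal/mol for the barrier in electronic energy above the minimum at the reactant end of the path at B3LYP-D3(BJ)/def2-SVP in the gas phase was 2.6 kcal/mol too low.

And what is left of C4-C6 and C1-O7 on the far side of the saddle? At 98% of the stretch of the path in which the bonds change the electronic energy at B3LYP-D3(BJ)/def2-SVP in the gas phase is 14.3 kcal/mol above the minimum at the reactant end of the path, with C4-C6 at 2.40 Å (bond order 0.08), C1-O7 at 2.43 Å (0.03).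

Yet the point at 98% of that stretch is not the path's end: its energy stands 23.8 kcal/mol above the minimum at the product end of the path. The step has a reaction energy of -9.5 kcal/mol in electronic energy between the minima at the two ends of the path at B3LYP-D3(BJ)/def2-SVP in the gas phase.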